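Read off the drawn reaction, `c1c(ccc(OCCC[N:7]2CCCNCC2)c1)-c1ccc(C#N)cc1.C=C[CH2:2][Br:8]>>C=C[CH2:2][N@+:7]1(CCCOc2ccc(-c3ccc(C#N)cc3)cc2)CCCNCC1.[Br-:8]`, N7 carries three carbon substituents and no hydrogen atom: two ring methylene groups and a three-carbon chain. The substrate has a seven-membered ring with two nitrogen atoms. The second ring nitrogen bears a hydrogen atom and keeps it in the product. The three-carbon chain links the ring to an ether oxygen on a biaryl unit. The two benzene rings of that unit are joined directly; one bears the ether oxygen, the other the cyano group, each para to the link between the rings. Neither the ether oxygen nor the cyano group is attached to N7 or C2. C2 is a methylene carbon bonded to two hydrogen atoms, to Br8 and to one carbon of the carbon-carbon double bond. One bond forms, N7-C2, and one breaks, C2-Br8. In the product N7 bears four carbon substituents and a formal positive charge, and Br8 is a bromide anion. The change drawn is a halide displacement at carbon by a tertiary amine.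

How long are the two reacting bonds at the saddle point, and what angle do N7, C2 and Br8 make there? In the reactant the allyl bromide shows C2-Br8 of length 1.97 Å in the path's first minimum. The two reacting bonds come out at 2.07 Å for N7-C2 and 2.59 Å for C2-Br8 at the saddle point. On the other side of the picture stands N7-C2 measuring 1.53 Å at the product end of the path. Here, Wiberg bond orders and charges are from GFN2-xTB. On that measure the calculation yields N7-C2 with a bond order of 0.32 at the saddle point, beside C2-Br8 with a bond order of 0.45. The same optimised structure has an angle N7-C2-Br8 of 158° in the transition structure. Which partner gives charge and which receives it? The substrate has given up charge at the saddle point, and the allyl bromide has taken up charge at the transition state.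

How high is the barrier for this step? A neural network potential named OrbMol v2 yielded the energies and coordinates. Throughout, the scale is gas-phase electronic energy, from the two partners' complex, unless noted. For the step as drawn, the calculation arrives at a 25.1 kcal/mol barrier. The path was traced from one starting conformer. The potential was fitted to ωB97M-V with def2-TZVPD.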